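A: Take the drawing: `Cc1cc(-c2ccccc2F)c[c:1]([N:6]=[N+:7]=[N-:9])[n:4]1>>Cc1cc(-c2ccccc2F)c[c:1]2[n:6][n:7][n:9][n:4]12`. C1 carries the azide group through N6, and N9 is its terminal nitrogen. N4 is the ring nitrogen bonded to C1. The methyl group sits on the other ring carbon bonded to N4, and the fluorophenyl group stands across the ring from N4.

B: So what has to happen?

A: N4-N9 forms. The product then carries a new five-membered ring fused to the six-membered one. As drawn, from left to right, this step is an azide-tetrazole ring closure.

B: What would one expect from the structures alone?

A: The forecaster reasoned that the azide must rotate until N9 faces N4. It thought that rotation would add to the cost. The forecaster expected the rest of the climb to come from one new sigma bond and an in-plane bend of the azide.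

B: And on the product side?

A: The forecaster argued that the methyl group would be pressed close to N9 in the product. It expected that contact and the lost stabilisation of the azide to cost energy. It also expected the new ring to repay that cost and that the product should end below the azide.

B: Then to the calculation. How is the count set up?

A: Unless something else is named, barriers are counted from the reactant at its lowest located minimum and given in electronic energy, in the gas phase, at ωB97M-V/def2-TZVP//B3LYP-D3(BJ)/def2-SVP. The closure costs a barrier of 19.4 kcal/mol in electronic energy above the reactant at its lowest located minimum at ωB97M-V/def2-TZVP//B3LYP-D3(BJ)/def2-SVP in the gas phase. The blind forecast of 23.0 kcal/mol for the barrier in electronic energy above the reactant at its lowest located minimum at ωB97M-V/def2-TZVP//B3LYP-D3(BJ)/def2-SVP in the gas phase came out 3.6 kcal/mol too high.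

B: What comes beyond the bare electronic energy?

A: Next comes a barrier of 19.0 kcal/mol in electronic energy with zero-point energy above the reactant at its lowest located minimum at ωB97M-V/def2-TZVP//B3LYP-D3(BJ)/def2-SVP in the gas phase.

B: The enthalpy of activation?

A: That is the difference in heat content between the saddle point and the reactant, with zero-point and thermal terms included. Here the calculation has a barrier of 18.3 kcal/mol in enthalpy above the reactant at its lowest located minimum at ωB97M-V/def2-TZVP//B3LYP-D3(BJ)/def2-SVP in the gas phase.

B: And free energy?

A: The harmonic treatment brings a barrier of 19.9 kcal/mol in free energy (harmonic, 1 atm) above the reactant at its lowest located minimum at ωB97M-V/def2-TZVP//B3LYP-D3(BJ)/def2-SVP in the gas phase. Going from electronic energy to free energy (harmonic, 1 atm) at B3LYP-D3(BJ)/def2-SVP in the gas phase moves the barrier, counted from the reactant at its lowest located minimum, by 0.5 kcal/mol: the two values count as about the same. Its twin on the other standard state is a barrier of 19.9 kcal/mol in free energy (harmonic, 1 M) above the reactant at its lowest located minimum at ωB97M-V/def2-TZVP//B3LYP-D3(BJ)/def2-SVP in the gas phase.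

B: And with the low modes handled separately?

A: That treatment yields a barrier of 19.6 kcal/mol in free energy (low modes after Grimme, 1 atm) above the reactant at its lowest located minimum at ωB97M-V/def2-TZVP//B3LYP-D3(BJ)/def2-SVP in the gas phase. The other standard state yields a barrier of 19.6 kcal/mol in free energy (low modes after Grimme, 1 M) above the reactant at its lowest located minimum at ωB97M-V/def2-TZVP//B3LYP-D3(BJ)/def2-SVP in the gas phase.

B: From where else can the count start?

A: The path has a zero of its own, where the calculation reports a barrier of 19.4 kcal/mol in electronic energy above the minimum at the reactant end of the path at ωB97M-V/def2-TZVP//B3LYP-D3(BJ)/def2-SVP in the gas phase.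

B: Where does the step lead?

A: The geometry's own functional gives a reaction energy of -0.9 kcal/mol in electronic energy between the minima at the two ends of the path at B3LYP-D3(BJ)/def2-SVP in the gas phase. The single points on those geometries give a reaction energy of -6.0 kcal/mol in electronic energy between the minima at the two ends of the path at ωB97M-V/def2-TZVP//B3LYP-D3(BJ)/def2-SVP in the gas phase.

B: And between the two species themselves?

A: The step ends with a reaction energy of -6.0 kcal/mol in electronic energy between the reactant and the product, each at its lowest located minimum at ωB97M-V/def2-TZVP//B3LYP-D3(BJ)/def2-SVP in the gas phase. The blind forecast of -2.0 kcal/mol for the reaction energy in electronic energy between the reactant and the product, each at its lowest located minimum at ωB97M-V/def2-TZVP//B3LYP-D3(BJ)/def2-SVP in the gas phase came out 4.0 kcal/mol too high.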